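`C[CH:3]=[N+:8]=[N-:4].FC(F)(F)[C:6]#[N:7]`

The ring of atoms in which the bonds change has five members, C3, N8, N4, N7 and C6, and it is assembled in the step `C[CH:3]=[N+:8]=[N-:4].FC(F)(F)[C:6]#[N:7]>>C[C@H:3]1[N:8]=[N:4][N:7]=[C:6]1C(F)(F)F`. As drawn, from left to right, this step is a 1,3-dipolar cycloaddition of a diazo compound to a cyano group.

On the left stand two separate molecules. The diazo compound `C[CH:3]=[N+:8]=[N-:4]` has its reacting chain running from C3 through N8 to the terminal N4, with a formal positive charge on N8 and a formal negative charge on N4. The second molecule, `[N:7]#[C:6]C(F)(F)F`, holds the cyano group, in which C6 is triple-bonded to N7. On the right stands one molecule without formal charges, `C[C@H:3]1[N:8]=[N:4][N:7]=[C:6]1C(F)(F)F`, a ring of three nitrogens and two carbons. Two bonds are new on this side: C3-C6 forms between the two carbons, and N4-N7 forms between the two terminal nitrogens. C3-N8 drops to a single bond. C6-N7, triple on the left, is drawn double in the ring. As drawn, no bond is lost outright. C3 carries a methyl group and a hydrogen, and in the ring it is a stereocentre, drawn in one configuration. C6 carries the trifluoromethyl group.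

In this class two molecules become one; everything here is at B3LYP-D3(BJ)/def2-SVP in the gas phase, the geometries and harmonic frequencies too; both reaction energies are taken between the separate, relaxed molecules of the two sides, the reactant side's energy being taken off the product side's. The correction of this step is +4.1 kcal/mol: its reaction energy is -21.5 kcal/mol in electronic energy and -17.4 kcal/mol with zero-point energy. Joining two molecules into one turns part of their free motion into vibrations; each vibration holds zero-point energy even at absolute zero, and the product side carries more of that energy. Taking every class together, over 22,029 computed steps in which two molecules become one, none larger than 28 non-hydrogen atoms, the corrections have their median at +4.5 kcal/mol; +3.4 kcal/mol to +5.6 kcal/mol holds four in five; where no class is known, add 4.5 kcal/mol to the electronic reaction energy and keep a margin of 1.1 kcal/mol. That count is mostly of cycloadditions, though, and a whole class of any kind can lie outside its margin. For the 63 steps counted in this class alone the correction has a median of +4.0 kcal/mol and spans +3.2 kcal/mol to +4.6 kcal/mol in four cases of five; this step's own correction lies inside that range. For a further step of the class: add 4.0 kcal/mol to its electronic reaction energy to obtain the one with zero-point energy; margin 0.8 kcal/mol (how far that range reaches from its median); neither margin says how accurate a reaction energy is at this level: each measures the spread of the correction. On this step the coarser rule gives -17.0 kcal/mol against -17.4 kcal/mol computed: 0.4 kcal/mol apart, inside the coarser rule's margin of 1.1 kcal/mol. The class's rule yields -21.5 kcal/mol plus 4.0 kcal/mol, that is -17.5 kcal/mol, and leaves 0.1 kcal/mol to the computed -17.4 kcal/mol: inside the class's margin of 0.8 kcal/mol; of the two the class's rule lands nearer.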